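What has to happen to the bonds in `O=[C:9]=[CH:6]Cl.COC(=O)OC[CH:4]=[O:7]>>COC(=O)OC[C@H:4]1[C@H:6](Cl)[C:9](=O)[O:7]1`?

Two bonds have to be made, C6-C4 and C9-O7, and none has to break outright: C6-C9 drops to a single bond, and C4-O7 drops to a single bond. As drawn, from left to right, this step is a [2+2] cycloaddition of a ketene with a carbonyl compound to a beta-lactone.

Take the left-hand molecule. It is a ketene carrying chlorine: C9 is the central carbon, with a double bond to its own oxygen and a double bond to C6. C6 is the end carbon and bears one chlorine atom and one hydrogen atom. The right-hand molecule is an aldehyde. Its carbonyl carbon is C4, double-bonded to O7, and C4 bears one hydrogen atom and a methylene group. That methylene group is joined through an oxygen atom to the carbonyl carbon of a methyl carbonate group, so the chain beyond C4 runs methylene, oxygen, carbonyl, oxygen, methyl. None of the bonds in that chain is among those that change, and the same goes for the bond from C9 to its own oxygen and for the carbon-chlorine bond at C6.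

Now look at the pairing. Each molecule brings two neighbouring atoms: C6 of the ketene pairs with C4 of the aldehyde, and C9 of the ketene pairs with O7 of the aldehyde. What is new in the product is a four-membered ring of C4, C6, C9 and O7, closed by C6-C4 and C9-O7. C9 now bears a carbonyl oxygen and the ring oxygen O7, and the product is drawn with a defined configuration at both C4 and C6.

Both barriers are electronic energies in the gas phase, counted from the separated molecules, on geometries from B3LYP-D3(BJ)/def2-SVP. This step's barrier is 11.8 kcal/mol at B3LYP-D3(BJ)/def2-SVP and 14.8 kcal/mol at B3LYP-D3(BJ)/def2-TZVP: it moves by +3.0 kcal/mol. Its class, 357 steps computed alike, has a median of +3.0 kcal/mol for that change, with eight of ten from +2.2 kcal/mol to +4.1 kcal/mol: this step lies inside that span. In eight of ten or more of these steps the class's median, added to the barrier at B3LYP-D3(BJ)/def2-SVP, gave the barrier at B3LYP-D3(BJ)/def2-TZVP to within 1.1 kcal/mol: on a next step of the class computed alike allow for that much. Held against this step: the sum, 14.8 kcal/mol, lies 0.0 kcal/mol from the barrier at B3LYP-D3(BJ)/def2-TZVP, 14.8 kcal/mol: inside the allowance.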